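Look at the drawing first: `Clc1ccc([N:8]=[N+:2]=[N-:9])cc1.O=C(C(F)(F)F)[CH:5]=[CH2:6]>>O=C(C(F)(F)F)[C@@H:5]1[N:8](c2ccc(Cl)cc2)[N:2]=[N:9][CH2:6]1`. N8 carries the para-chlorophenyl ring, and N9 is the bare end of the azide. C5 carries the trifluoromethyl ketone, and C6 is a bare methylene end. The new bonds are N8-C5 and N9-C6, and the product ring holds five atoms: C5, C6, N9, N2 and N8. C5-C6 drops to a single bond, and so does N8-N2. As drawn, from left to right, this step is a 1,3-dipolar cycloaddition of an azide to an alkene.

The forecaster reasoned that the trifluoromethyl ketone should lower the alkene's acceptor orbital considerably. That should bring the barrier beneath that of an unactivated alkene. The forecaster judged that the azide would still pay an energy cost for bending out of its linear arrangement. The forecaster argued that two pi bonds would become two sigma bonds. The lost conjugation between alkene and carbonyl should be partly repaid by the new ring, and the step should run downhill.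

The saddle point in question has the ketone's carbonyl group s-trans to the reacting C5-C6 double bond, with the reacting atoms in a ring of five. How high is the climb to it? The level is ωB97M-V/def2-TZVP//B3LYP-D3(BJ)/def2-SVP in the gas phase, the energies are given in electronic energy and a barrier is counted from the separated molecules, unless something else is named. The calculation finds a barrier of 16.5 kcal/mol at ωB97M-V/def2-TZVP//B3LYP-D3(BJ)/def2-SVP in the gas phase, in electronic energy, above the separated molecules. The blind forecast of 18.0 kcal/mol for the barrier in electronic energy above the separated molecules at ωB97M-V/def2-TZVP//B3LYP-D3(BJ)/def2-SVP in the gas phase turned out 1.5 kcal/mol too high, which counts as a hit.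

Now the kinds of energy, one after the other. With zero-point energy the same saddle point stands at a barrier of 17.6 kcal/mol at ωB97M-V/def2-TZVP//B3LYP-D3(BJ)/def2-SVP in the gas phase, in electronic energy with zero-point energy, above the separated molecules. The enthalpy of activation is the heat needed to take the starting molecules to the saddle point, with vibrations and thermal motion counted in. In enthalpy the climb comes to a barrier of 17.0 kcal/mol at ωB97M-V/def2-TZVP//B3LYP-D3(BJ)/def2-SVP in the gas phase, in enthalpy, above the separated molecules. Free energy brings a barrier of 31.7 kcal/mol at ωB97M-V/def2-TZVP//B3LYP-D3(BJ)/def2-SVP in the gas phase, in free energy (harmonic, 1 atm), above the separated molecules. The treatment of the low modes brings a barrier of 32.5 kcal/mol at ωB97M-V/def2-TZVP//B3LYP-D3(BJ)/def2-SVP in the gas phase, in free energy (low modes after Grimme, 1 atm), above the separated molecules. The other standard state brings a barrier of 29.8 kcal/mol at ωB97M-V/def2-TZVP//B3LYP-D3(BJ)/def2-SVP in the gas phase, in free energy (harmonic, 1 M), above the separated molecules and, with the low modes treated again, a barrier of 30.6 kcal/mol at ωB97M-V/def2-TZVP//B3LYP-D3(BJ)/def2-SVP in the gas phase, in free energy (low modes after Grimme, 1 M), above the separated molecules.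

The starting point of the count can change too. The two partners also form a complex, and that minimum is a starting point of its own. Begin the count there and the calculation has a barrier of 21.8 kcal/mol at ωB97M-V/def2-TZVP//B3LYP-D3(BJ)/def2-SVP in the gas phase, in electronic energy, above the complex of the two partners. In enthalpy the climb from that complex comes to a barrier of 21.2 kcal/mol at ωB97M-V/def2-TZVP//B3LYP-D3(BJ)/def2-SVP in the gas phase, in enthalpy, above the complex of the two partners. In free energy it comes to a barrier of 24.7 kcal/mol at ωB97M-V/def2-TZVP//B3LYP-D3(BJ)/def2-SVP in the gas phase, in free energy (harmonic, 1 atm), above the complex of the two partners, and with the low modes treated it stands at a barrier of 23.9 kcal/mol at ωB97M-V/def2-TZVP//B3LYP-D3(BJ)/def2-SVP in the gas phase, in free energy (low modes after Grimme, 1 atm), above the complex of the two partners. Counted from the complex of the two partners the barrier in electronic energy at B3LYP-D3(BJ)/def2-SVP in the gas phase is 8.1 kcal/mol higher than counted from the separated molecules. Keep basis-set superposition in mind: with a double-zeta basis, partners that sit close use each other's basis functions, so the complex and the saddle point both come out a few kcal/mol too low relative to the separated molecules.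

Where does the step lead? The path has a -20.1 kcal/mol reaction energy at ωB97M-V/def2-TZVP//B3LYP-D3(BJ)/def2-SVP in the gas phase, in electronic energy, between the minima at the two ends of the path. It also has a -15.3 kcal/mol reaction energy at B3LYP-D3(BJ)/def2-SVP in the gas phase, in electronic energy, between the minima at the two ends of the path. The step has a -26.7 kcal/mol reaction energy at ωB97M-V/def2-TZVP//B3LYP-D3(BJ)/def2-SVP in the gas phase, in electronic energy, between the separate, relaxed molecules of the two sides. The blind forecast of -24.0 kcal/mol for the reaction energy in electronic energy between the separate, relaxed molecules of the two sides at ωB97M-V/def2-TZVP//B3LYP-D3(BJ)/def2-SVP in the gas phase turned out 2.7 kcal/mol too high.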